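I start from the drawing: `Br[C:6]#[N+:1][O-:9].CC[C:2]#[C:4]C>>CC[c:2]1[o:9][n:1][c:6](Br)[c:4]1C`. I read the left side atom by atom. In `[O-:9][N+:1]#[C:6]Br` the bromine sits on C6, C6 is joined to N1, and N1 is joined to O9. In `C[C:4]#[C:2]CC` the triple bond runs between C2 and C4. C4 carries a methyl group and C2 carries an ethyl group. Two bonds form: C6-C4 and O9-C2. The product ring has five atoms. The other member is the hydrogen member, with `[CH:6]#[N+:1][O-:9]` in place of the bromo molecule and the same partner. I fix where the change stands: directly on C6, a reacting atom. The methyl group on C4 stands across from it.

What could a bromine do there? The forecaster reasoned that the linear dipole would have to bend on its way to the transition state. It reasoned that hydrogen on C6 would offer no resistance to that bending. The forecaster reasoned that bromine would pull electron density from the dipole and help its interaction with the alkyne. It reasoned, mistakenly, that the bromine lone pairs would favour the linear form and make the bending costly; in fact a halogen on the carbon of a nitrile oxide makes bending easier. The forecaster expected the size of bromine to exact a price at the forming C6-C4 bond. The forecaster concluded that these penalties would outweigh the electronic gain. It expected the hydrogen member to have the lower barrier, and it guessed a value for the gap.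

Unless the sentence names something else, read every energy as electronic energy at ωB97M-V/def2-TZVP on geometries from B3LYP-D3(BJ)/def2-SVP in the gas phase and every barrier as measured from the separated molecules. On the order of the pair, the blind forecast that the hydrogen member would have the lower barrier does not hold: the barrier in electronic energy above the separated molecules at ωB97M-V/def2-TZVP//B3LYP-D3(BJ)/def2-SVP in the gas phase for the bromo member, 13.2 kcal/mol, is lower than that for the hydrogen member, 17.7 kcal/mol. The blind forecast of 1.5 kcal/mol for the gap by which the hydrogen member would lie below the other, both barriers taken in electronic energy above the separated molecules at ωB97M-V/def2-TZVP//B3LYP-D3(BJ)/def2-SVP in the gas phase, came out 6.0 kcal/mol too large. In the calculation, the barrier in electronic energy above the separated molecules at ωB97M-V/def2-TZVP//B3LYP-D3(BJ)/def2-SVP in the gas phase of the bromo member lies 4.5 kcal/mol below that of the hydrogen member.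

Now I go to the transition states. The changed group sits on C6. I ask about C6-C4 now. C6-C4 at the transition state of the hydrogen member, 2.20 Å, is shorter than that bond at the transition state of the bromo member, 2.31 Å. I put the second new bond beside it. The optimised structures have C6-C4 at 2.20 Å and O9-C2 at 2.44 Å at the transition state of the hydrogen member, and C6-C4 at 2.31 Å and O9-C2 at 2.41 Å at the transition state of the bromo member.

Next come the other bond and the reacting atoms. The bond orders are of Wiberg's kind, in the IAO basis and the charges are IAO charges, at B3LYP-D3(BJ)/def2-SVP. The two members are about the same in the O9-C2 distance, the charge on C6, the charge on O9, the charge on C4 and the charge on C2, all at the transition state. How evenly do the two bonds move in the bromo member? C6-C4 and O9-C2 are about equally far along at the transition state of the bromo member. Where on the path do these structures stand? The transition state is early in both members.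

I go on to where the step ends, at the closed ring. The reaction energy in electronic energy between the separate, relaxed molecules of the two sides at ωB97M-V/def2-TZVP//B3LYP-D3(BJ)/def2-SVP in the gas phase for the hydrogen member, -83.2 kcal/mol, is higher than that for the bromo member, -92.4 kcal/mol. I check the two barriers once again. The barrier in electronic energy above the separated molecules at B3LYP-D3(BJ)/def2-SVP in the gas phase for the hydrogen member, 13.6 kcal/mol, is higher than that for the bromo member, 8.6 kcal/mol.

Does the barrier go along with the C6-C4 distance at the transition state? In this pair the lower barrier in electronic energy above the separated molecules at ωB97M-V/def2-TZVP//B3LYP-D3(BJ)/def2-SVP in the gas phase goes with the longer C6-C4 distance at the transition state.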